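`[Rh+2:1]<-1<-2<-3<-4(<-[cH]5[cH]1[cH-]4[cH]2[cH]53)([O:5]C(=[O:6])C)<-[n:4]1c(-c2[cH:3]cccc2)[nH]c(=O)c2nn(-c3ccccc3)nc12`

A: The organic partner is a pyrimidinone fused to a triazole, held on Rh1 through the ring nitrogen N4, with a phenyl group on the ring carbon beside N4 and another phenyl group on the central triazole nitrogen.

B: Show me the step.

A: Here it is: `[Rh+2:1]<-1<-2<-3<-4(<-[cH]5[cH]1[cH-]4[cH]2[cH]53)([O:5]C(=[O:6])C)<-[n:4]1c(-c2[cH:3]cccc2)[nH]c(=O)c2nn(-c3ccccc3)nc12>>[Rh+2:1]<-1<-2<-3<-45(<-[n:4]6c([nH]c(=O)c7nn(-c8ccccc8)nc67)-c6cccc[c:3]56)(<-[cH]5[cH]1[cH]4[cH-]3[cH]52)<-[O:5]=C(C)[OH:6]`

B: Where do the structures come from?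

A: Behind both energies and geometries stands the neural network potential OrbMol v2.

B: What sits on the metal?

A: In the starting complex Rh1 carries cyclopentadienyl and acetate. The acetate holds Rh1 through O5, and O6 is the other oxygen on the same acetate carbon.

B: Which atoms move?

A: In the drawing Rh1-C3 and H3-O6 form while C3-H3 breaks. C3 is an ortho carbon of the phenyl group beside N4, and H3 is its hydrogen.

B: Name the event for me.

A: What happens here is a metalation of an aromatic carbon by rhodium, with the proton passed to a bound carboxylate.

B: How far from the metal is C3 before anything happens?

A: At the start C3 is within reach of Rh1, a contact that is not drawn.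

B: Does the acetate have to open first?

A: Opening the carboxylate chelate comes before this step and is not in the barrier.

B: What charge does the model carry?

A: The whole carries one positive charge overall, with no counterion.

B: Then walk me through the shape at the three points.

A: Rh1-C3 runs from 2.60 Å in the starting form to 2.24 Å at the top of the barrier and to 2.03 Å in the final form. In the starting form C3-H3 is 1.09 Å, at the top of the barrier 1.27 Å. H3-O6 is 1.42 Å at the top of the barrier and 0.98 Å in the final form. Rh1-O5 is 2.01 Å in the starting form, 2.06 Å at the top of the barrier and 2.14 Å in the final form.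

B: How straight is the path of the hydrogen, and how do the ligands open around C3?

A: The angle C3-H3-O6 measures 160° at the top of the barrier. The angle N4-Rh1-C3 is 77° at the top of the barrier and 79° in the final form. The angle O5-Rh1-C3 measures 102° at the top of the barrier.

B: Now the energies. How were they obtained?

A: OrbMol v2 imitates ωB97M-V/def2-TZVPD; a small network trained at that level on similar steps corrected its electronic energies.

B: What do they leave out?

A: Zero-point energy is not part of the electronic energies, and a hydrogen moves in this step.

B: And the reference point?

A: The measure is gas-phase electronic energy, from the starting minimum.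

B: What does the step cost?

A: The step takes a climb of 4.1 kcal/mol to the saddle point.

B: From how many starting shapes?

A: The barrier comes from a single starting conformer.

B: Where does it finish?

A: The step ends 18.1 kcal/mol below its start.

B: And seen from the final form?

A: That form faces 22.2 kcal/mol for the reverse step.

B: What about the rest of the cycle?

A: Only this one step of the cycle was calculated.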